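Look at the reaction as drawn: `O=c1o[cH:6][cH:2][cH:3][c:9]1F.COc1ccc([C:1]#[CH:8])cc1>>COc1ccc([C:1]2=[CH:8][C@H:6]3OC(=O)[C@:9]2(F)[CH:3]=[CH:2]3)cc1`. You have a ring, `O=c1o[cH:6][cH:2][cH:3][c:9]1F`, with a fluorine on C9 and a hydrogen on C6. C9 stands next to the carbonyl carbon, and C6 next to the ring oxygen. Opposite it you have an alkyne, `[CH:8]#[C:1]c1ccc(OC)cc1`, with a hydrogen on C8 and the 4-methoxyphenyl group on C1. Two bonds form, C9-C1 and C6-C8.

Now make one change and swap the alkyne for `[CH:8]#[C:1][Si](C)(C)C`. The trimethylsilyl group takes the place of the 4-methoxyphenyl group on C1. Where does the change sit? Directly on an atom that gains a bond, and that bond ends at the fluorine-bearing carbon. So you have three things to ask. What happens to the barrier? What happens to each new bond? What happens to the charge on the alkyne carbons?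

Unless something else is named, an energy here is an electronic energy at ωB97M-V/def2-TZVP on geometries from B3LYP-D3(BJ)/def2-SVP in the gas phase, and a barrier is counted from the separated molecules. Take the barrier now. Going from the 4-methoxyphenyl member to the trimethylsilyl member lowers the barrier in electronic energy above the separated molecules at ωB97M-V/def2-TZVP//B3LYP-D3(BJ)/def2-SVP in the gas phase by 1.4 kcal/mol, from 20.7 kcal/mol to 19.3 kcal/mol.

Turn to the two transition states. The charges are IAO charges and the bond orders are of Wiberg's kind, in the IAO basis, at B3LYP-D3(BJ)/def2-SVP. Where do they stand on the path? The transition state is early in both members.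

Take C9-C1 now, the new bond at the atom carrying the changed group. How long is it in each member? C9-C1 at the transition state of the 4-methoxyphenyl member, 2.65 Å, is longer than that bond at the transition state of the trimethylsilyl member, 2.43 Å. And the other new bond, at the hydrogen-bearing alkyne carbon? C6-C8 at the transition state of the 4-methoxyphenyl member, 1.97 Å, is shorter than that bond at the transition state of the trimethylsilyl member, 2.06 Å. Which of the two bonds has come further within each member? At the transition state of the 4-methoxyphenyl member, C6-C8 is further along than C9-C1, and at the transition state of the trimethylsilyl member, C9-C1 is less advanced than C6-C8.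

What about the charges? On the atom bearing the group, the charge on C1 at the transition state of the trimethylsilyl member, -0.31 e, is more negative than that at the transition state of the 4-methoxyphenyl member, 0.00 e. On its alkyne neighbour, the charge on C8 at the transition state of the 4-methoxyphenyl member, -0.22 e, is more negative than that at the transition state of the trimethylsilyl member, -0.19 e. On the ring side, the two members are about the same in the charge on C9 and the charge on C6, all at the transition state.

Where does the step end? The reaction energy in electronic energy between the separate, relaxed molecules of the two sides at ωB97M-V/def2-TZVP//B3LYP-D3(BJ)/def2-SVP in the gas phase for the trimethylsilyl member, -36.5 kcal/mol, is higher than that for the 4-methoxyphenyl member, -39.5 kcal/mol.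

Does the barrier go along with the C6-C8 distance in this pair?

In this pair the lower barrier in electronic energy above the separated molecules at ωB97M-V/def2-TZVP//B3LYP-D3(BJ)/def2-SVP in the gas phase goes with the longer C6-C8 distance at the transition state.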